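`CC[CH:3]=[N+:6]=[N-:8].CC(=O)OC[C:9]#[C:1]C`

Both reactions start from the same partner, `CC[CH:3]=[N+:6]=[N-:8]`, with an ethyl group on C3. Both also use an alkyne with a methyl group on C1. In each, two bonds form in the same step, C3-C9 and N8-C1, and the drawn product holds a new ring of five atoms. C3-N6 drops to a single bond, and the triple bond C9-C1 ends as a double bond. For the acetoxymethyl member, the whole step is drawn as `CC[CH:3]=[N+:6]=[N-:8].CC(=O)OC[C:9]#[C:1]C>>CC[C@H:3]1[N:6]=[N:8][C:1](C)=[C:9]1COC(C)=O`.

What differs? Only the group on C9. One alkyne is `CC(=O)OC[C:9]#[C:1]C`, and the other is `C[C:1]#[C:9]C1OCCO1`. The acetoxymethyl group reaches C9 through a methylene carbon bearing one oxygen. The 1,3-dioxolan-2-yl group reaches C9 through a ring carbon bearing two oxygens. C9 is one end of the new bond C3-C9, and the group therefore sits directly on an atom that gains a bond, while N8-C1 forms at the other end of the alkyne.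

Does this exchange touch the barrier, and by how much? Energies are given in electronic energy at ωB97M-V/def2-TZVP//B3LYP-D3(BJ)/def2-SVP in the gas phase and a barrier is counted from the complex of the two partners, unless something else is named. In the calculation, going from the acetoxymethyl member to the 1,3-dioxolan-2-yl member lowers the barrier in electronic energy above the complex of the two partners at ωB97M-V/def2-TZVP//B3LYP-D3(BJ)/def2-SVP in the gas phase by 1.3 kcal/mol, from 19.0 kcal/mol to 17.7 kcal/mol.

What does each transition state hold on the atom that carries the group? By bond order is meant the Wiberg bond order in the IAO basis, by charge the IAO charge, at B3LYP-D3(BJ)/def2-SVP. The atom to inspect is C9. Here, the charge on C9 at the transition state of the acetoxymethyl member, -0.11 e, is more positive than that at the transition state of the 1,3-dioxolan-2-yl member, -0.15 e.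

And the other reacting atoms, with the two forming bonds C3-C9 and N8-C1? For these, the two members are about the same in the mean share of their change in bond order that the two forming bonds have made, the charge on C3, the charge on N8, the charge on C1 and the synchronicity, all at the transition state.

Where on the path does each transition state stand? In the computed paths, the transition state is early in both members.

Where does the step end, once the ring has closed? At the product end, the reaction energy in electronic energy between the minima at the two ends of the path at ωB97M-V/def2-TZVP//B3LYP-D3(BJ)/def2-SVP in the gas phase for the acetoxymethyl member, -55.9 kcal/mol, and that for the 1,3-dioxolan-2-yl member, -56.0 kcal/mol, are about the same.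

One question remains: what barriers does the method used for the geometries give on its own? The acetoxymethyl member has a 17.1 kcal/mol barrier in electronic energy above the complex of the two partners at B3LYP-D3(BJ)/def2-SVP in the gas phase for the acetoxymethyl member. The 1,3-dioxolan-2-yl member has a 15.7 kcal/mol barrier in electronic energy above the complex of the two partners at B3LYP-D3(BJ)/def2-SVP in the gas phase for the 1,3-dioxolan-2-yl member.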